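Which bonds have to be made and broken in `CC(=O)[C:2]#[N+:1][O-:8].COC[C:5]#[CH:7]>>COC[c:5]1[o:8][n:1][c:2](C(C)=O)[cH:7]1`, and what does the barrier of this step come to in two kinds of calculation? The step drawn here, read from left to right, is a 1,3-dipolar cycloaddition of a nitrile oxide to an alkyne. Two bonds have to be made, C2-C7 and O8-C5, and none breaks as drawn. C2-N1 and C7-C5 are triple bonds on the left of the arrow and ring bonds on the right. The molecule `CC(=O)[C:2]#[N+:1][O-:8]` is the nitrile oxide: N1 carries the positive formal charge, O8 the negative one, and C2, at the other end of the triple bond to N1, holds an acetyl group. The molecule `[CH:7]#[C:5]COC` is a terminal alkyne, with a methoxymethyl group on C5 and hydrogen on C7. In the product `COC[c:5]1[cH:7][c:2](C(C)=O)[n:1][o:8]1`, N1 and O8 are uncharged as drawn, and the two new bonds close a five-membered ring of O8, N1, C2, C7 and C5, which bears the acetyl group at C2, the methoxymethyl group at C5 and hydrogen at C7. Geometries from B3LYP-D3(BJ)/def2-SVP; on them electronic energies in the gas phase, barriers from the separated molecules. This step's barrier is 4.1 kcal/mol at B3LYP-D3(BJ)/def2-SVP and 6.6 kcal/mol at B3LYP-D3(BJ)/def2-TZVP: it moves by +2.5 kcal/mol. In its class, 138 steps computed alike, the same change comes to +2.8 kcal/mol in the median and to between +2.1 kcal/mol and +3.7 kcal/mol in eight of ten: this step lies inside that span. The barrier at B3LYP-D3(BJ)/def2-TZVP of a next step computed alike is estimated by its barrier at B3LYP-D3(BJ)/def2-SVP with the class's median added, give or take 0.9 kcal/mol: the sum lay that near in eight of ten or more of the steps counted. For this step the sum of 4.1 kcal/mol and the median is 6.9 kcal/mol; the barrier at B3LYP-D3(BJ)/def2-TZVP is 6.6 kcal/mol, 0.3 kcal/mol away, within the allowance; without the median the distance is 2.5 kcal/mol. This step is itself among the 138 steps counted.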